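What could the forecaster see, and what not? It had the two drawn structures, `C/[C:5](O)=[N:8]\[C:4](O)=[N:1]\N` and `C[C:5]1(O)[N:8]=[C:4](O)[N:1]1N`, and the list of bonds that change. It had no energy, no length and no bond order from any calculation. The drawn structures show a chain that runs C5, N8, C4, N1. C5 carries a methyl group and a hydroxyl group, C4 a hydroxyl group, N1 an amino group. The new bond C5-N1 closes the chain to a ring. C5-N8 drops to a single bond, C4-N8 rises to a double bond, and C4-N1 drops to a single bond.

From that much the forecaster reasoned toward three things. It reasoned that joining the ends of so short a chain would be costly in bond angles and would give up the conjugation of the open chain. The hydroxyl groups were expected to feed electron density into the carbon-nitrogen double bonds, so that C5 should be a poorer target for attack by N1. The amino group might help N1 as the attacking end, but the forecaster thought that it would also add repulsion between lone pairs in the ring. The forecaster concluded that the closure should cost energy overall, and that the barrier should be high. For a closure of that kind it expected a late transition state, with the forming bond already fairly short.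

What has to be known first is the geometry at the saddle point. The reacting atoms form a ring of four atoms there, and the optimised structure has C5-N1 at 1.96 Å at the transition state. The forecast of 1.95 Å for C5-N1 came out 0.01 Å too short, which counts as a hit. For scale, the closed ring shows C5-N1 at 1.53 Å at the product end of the path. Is this a true saddle point of the closure? It carries a single imaginary frequency of 260i cm-1, and the path has a single stage.

How high is the climb? A convention is needed before any energy: barriers are counted from the minimum at the reactant end of the path; unless something else is named they are given in electronic energy, in the gas phase, at ωB97M-V/def2-TZVP//B3LYP-D3(BJ)/def2-SVP. With that settled, the calculation finds a 29.3 kcal/mol barrier in electronic energy above the minimum at the reactant end of the path at ωB97M-V/def2-TZVP//B3LYP-D3(BJ)/def2-SVP in the gas phase. As to this height, the blind forecast of 38.0 kcal/mol for the barrier in electronic energy above the minimum at the reactant end of the path at ωB97M-V/def2-TZVP//B3LYP-D3(BJ)/def2-SVP in the gas phase came out 8.7 kcal/mol too high. The ring itself lies at an 18.7 kcal/mol reaction energy in electronic energy between the minima at the two ends of the path at ωB97M-V/def2-TZVP//B3LYP-D3(BJ)/def2-SVP in the gas phase.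

The remaining question is how far the bonds have come at the top, and a length alone does not answer it. One definition is needed: by bond order is meant the Wiberg bond order in the IAO basis, by charge the IAO charge, at B3LYP-D3(BJ)/def2-SVP. The saddle point has C5-N1 with a bond order of 0.44 at the transition state, and C5-N1 stands at 48% of its change in bond order. Around the ring stand C5-N8 with a bond order of 1.15, C4-N8 with a bond order of 1.40 and C4-N1 with a bond order of 1.33. On the place of the saddle point along the path, the blind forecast that the transition state would be late does not hold: this is a central transition state.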